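Two bonds have to be made in `O=[C:7]=[C:5](F)F.CCC[C:9]#[C:2]C>>CCC[C:9]1=[C:2](C)[C:7](=O)[C:5]1(F)F`: C5-C9 and C7-C2. Neither partner has a drawn bond that has to break outright, yet two drawn bonds change their order. C5-C7, a double bond on the left, drops to a single bond on the right. C2-C9 is a triple bond on the left and a double bond on the right.

The atoms can be read off the structures. In `O=[C:7]=[C:5](F)F`, C7 is bonded to the oxygen and to C5, and C5 carries both fluorines. In `C[C:2]#[C:9]CCC`, C2 carries the methyl group and C9 carries the propyl chain. The new bonds pair C7 with C2 and C5 with C9, so the carbonyl carbon ends up next to the carbon with the methyl group, and the carbon with the two fluorines ends up next to the carbon with the propyl chain. The oxygen stays double bonded to C7 on both sides. The ring in `CCCC1=C(C)C(=O)C1(F)F` has four atoms.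

The step drawn here, read from left to right, is a [2+2] cycloaddition of a ketene with an alkyne to a cyclobutenone.

Three things remain open in the drawing: the place of the transition state on the path, its height, and the order in which the new bonds change. For the numbers that settle them, unless something else is named, barriers are counted from the complex of the two partners and given in electronic energy, in the gas phase, at B3LYP-D3(BJ)/def2-SVP, and the bond orders are of Wiberg's kind, in the IAO basis.

Where on the path does the transition state lie? The transition state is reached at 17% of the stretch of the path in which the bonds change. The atoms to read at that place are C5 with C9 and C7 with C2: at 17% of the stretch of the path in which the bonds change, the electronic energy at B3LYP-D3(BJ)/def2-SVP in the gas phase is 4.4 kcal/mol above the complex of the two partners, with C5-C9 at 2.74 Å (bond order 0.07), C7-C2 at 1.95 Å (0.35).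

Is that position early or late by the bond orders? Early or late is judged here by the bond orders: on average the two forming bonds have come 20% of their way at the transition state (early under 40%, late over 60%), which makes it early; the place on the way, in per cent of the stretch, is a second measure.

And how high is the barrier? In the calculation it is a barrier of 4.4 kcal/mol in electronic energy above the complex of the two partners at B3LYP-D3(BJ)/def2-SVP in the gas phase. Next to it stands a barrier of 6.3 kcal/mol in electronic energy above the complex of the two partners at ωB97M-V/def2-TZVP//B3LYP-D3(BJ)/def2-SVP in the gas phase.

Do C5-C9 and C7-C2 change together or one after the other? Along the path C5-C9 lags behind C7-C2. C7-C2 is further along than C5-C9 at the transition state. C7-C2 has made half of its change by 22% of the stretch of the path in which the bonds change, and C5-C9 has made half of its change by 66% of that stretch. The path runs in one stage.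

C5-C9 and C7-C2 are the bonds to read at the close of the stretch: at 100% of the stretch of the path in which the bonds change, the electronic energy at B3LYP-D3(BJ)/def2-SVP in the gas phase is 38.5 kcal/mol below the complex of the two partners, with C5-C9 at 1.64 Å (bond order 0.89), C7-C2 at 1.48 Å (1.00).

From the point at 100% of that stretch the energy has 30.8 kcal/mol yet to fall to the minimum at the product end of the path. The calculation gives a reaction energy of -69.3 kcal/mol in electronic energy between the minima at the two ends of the path at B3LYP-D3(BJ)/def2-SVP in the gas phase.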